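`C[C:4](=[O:5])[CH:2]=[C:1]=[O:10].Fc1ccc([CH:7]=[O:9])cc1>>C[C:4]1=[CH:2][C:1](=[O:10])[O:9][C@H:7](c2ccc(F)cc2)[O:5]1`

`C[C:4](=[O:5])[CH:2]=[C:1]=[O:10].c1csc([CH:7]=[O:9])c1>>C[C:4]1=[CH:2][C:1](=[O:10])[O:9][C@H:7](c2cccs2)[O:5]1`

The pair shown is made of two reactions of a single class: from left to right as drawn, a [4+2] cycloaddition of an alpha-oxoketene with a carbonyl compound to a 1,3-dioxin-4-one each time.

The single change between the two structures is the group on C7: a 4-fluorophenyl group in the 4-fluorophenyl member, a 2-thienyl group in the 2-thienyl member. The left-hand side of each reaction holds two separate molecules. One is the same in both members: an alpha-oxoketene, a chain in which a methyl group and the carbonyl oxygen O5 stand on C4, C4 is singly bonded to C2, C2 is doubly bonded to C1, and C1 is doubly bonded to O10. The other is an aldehyde whose carbonyl carbon C7 is doubly bonded to O9 and carries one hydrogen and the varied group. The right-hand side of each reaction holds a single molecule, whose six-membered ring runs through C4, C2, C1, O9, C7 and O5. Two bonds are new on this side: O5-C7 and C1-O9. No bond between two atoms is gone, but O5-C4 drops to a single bond, as do C7-O9 and C2-C1. C4-C2 rises to a double bond. In both members the varied group stands directly on C7 on each side of the reaction: on the carbonyl carbon of the aldehyde on the left, and on the ring carbon between O5 and O9 on the right. C7 is itself one end of the new bond O5-C7.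

Either member's reaction energy is a difference between the separate, relaxed molecules of the two sides: right-hand side less left-hand side; in the solvent model no structure is relaxed again: reactants and products stand as optimised in the gas phase; reaction energies are ranked with their signs, the more negative being the lower, and not ranked at 1.0 kcal/mol or less apart; only the medium changes; the reaction energies stay electronic and at B3LYP-D3(BJ)/def2-SVP.

For the reaction energy in the gas phase the calculation returns -28.1 kcal/mol for the 4-fluorophenyl member and -27.3 kcal/mol for the 2-thienyl member; neither is named as the lower, since 0.8 kcal/mol is too close to call.

The 4-fluorophenyl member has a reaction energy of -27.0 kcal/mol in a conductor-like polarizable continuum model of toluene, the 2-thienyl member one of -25.9 kcal/mol: a difference of 1.1 kcal/mol, and the 4-fluorophenyl member lies lower.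

On paper, the 2-thienyl member's reaction forwards and the 4-fluorophenyl member's backwards add up to an exchange, whose energy is the 2-thienyl member's reaction energy less the 4-fluorophenyl member's.

As the medium changes, the 4-fluorophenyl member's reaction energy shifts by +1.1 kcal/mol, the 2-thienyl member's by +1.4 kcal/mol; the difference between the two changes by 0.3 kcal/mol, from +0.8 kcal/mol to +1.1 kcal/mol.

Within the class (824 counted pairs from 468 reactions), a reaction energy shifts by 0.9 kcal/mol in the median, a difference by 0.3 kcal/mol (sizes only); eight in ten differences change by 0.6 kcal/mol at most; a lower member can be named in the gas phase in 551 pairs: in the conductor-like model of toluene the same member is lower in 524, the other in none, and the call is too close in 27; this pair was itself counted.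

If the pair is a new one of this class, carry the difference in the gas phase over unchanged; eight times out of ten the difference in the conductor-like model of toluene lies within 0.6 kcal/mol of that; of the 551 ranked pairs the ranking survives in 524; one reaction energy alone shifts by 0.9 kcal/mol in the median, at least double the 0.3 kcal/mol of a difference; the accuracy of the continuum model is not what these counts test.

For this pair the rule is off by 0.3 kcal/mol, a miss within the 0.6 kcal/mol that covers eight pairs in ten; the call is too close in the gas phase; in the conductor-like model of toluene the lower reaction energy belongs to the 4-fluorophenyl member.

How often such an estimate holds was counted on some computed cases of the class; for further cases it may hold less often.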